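What did the forecaster have to go on? Only the drawn structures, the bonds that change, and the questions put to it. The reactant is `OCC#C[C@H]1CN1`, with labels `C([C:3]#[C:1][C@H:5]1CN1)[OH:9]`. The product side holds dihydrogen, `[H][H]`, and `C(=C1CN1)=C1CO1`. The forecaster saw none of the calculated lengths, bond orders, charges or energies.

What do the structures say to anyone who reads them? The hydroxyl oxygen O9 carries H9. The ring carbon C5 of the aziridine carries H5 and is bonded to the alkyne carbon C1. The other alkyne carbon, C3, is bonded to the methylene group that bears O9. Between reactant and product C5-H5 breaks and O9-H9 breaks. H9-H5 forms, and O9-C3 forms, which closes a three-membered ring that holds oxygen. The triple bond C3-C1 drops to a double bond, and C1-C5 rises to a double bond. The reacting atoms H9, H5, C5, C1, C3 and O9 make up a ring of six atoms at the transition state.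

How did the forecaster argue about the barrier? The forecaster reasoned that the product would sit very high in energy, since each of its two small rings would carry a trigonal carbon with angles pushed away from what that carbon wants. It reasoned that no lone pair and no strongly polarised bond would assist the making of dihydrogen from two positions that are not adjacent, a mistaken premise, since the breaking O9-H9 bond is itself strongly polarised and O9 carries lone pairs. The forecaster thought that the ring nitrogen could lend only weak help to the departure of H5. It thought that the alkyne would do little for a charge developing at C5. From this a very large barrier was expected, of the kind the forecaster assumed for unassisted loss of dihydrogen.

How did it argue about the look of the transition state? The forecaster reasoned that a step so costly should have a transition state carrying the burden of the product. It expected a late transition state, with both bonds to hydrogen stretched, the bond between the two hydrogens largely made and the carbon-oxygen bond partly made. Its two lengths for C5-H5 and O9-H9 were guessed on those grounds.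

Whose are the numbers that come next?

Bond orders (Wiberg, IAO basis) and IAO charges are ours, at B3LYP-D3(BJ)/def2-SVP on the geometries of the data set of Grambow, Pattanaik and Green, as is any energy named at that level. The saddle point and the energies at B97-D3/def2-mSVP are that set's own: enthalpies in the gas phase, each side as the set optimised it, the molecules of a side together as one complex. The set checked that the motion of the imaginary mode fits the bonds that change, and it reports no path followed down from the saddle point.

What are the distances at the saddle point? In the reactant the calculation gives a C5-H5 distance of 1.09 Å in the reactant and an O9-H9 distance of 0.98 Å. At the saddle point it gives 0.85 Å for H9-H5 and 2.21 Å for O9-C3 and 1.85 Å for C5-H5 and 1.52 Å for O9-H9 at the transition state. On the product side it gives an H9-H5 distance of 0.75 Å in the products' complex and an O9-C3 distance of 1.38 Å.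

How far has each bond changed there? On the two breaking bonds: C5-H5 has made 78% of its change in bond order at the transition state, and O9-H9 has made 69% of its change in bond order. On the two forming bonds: H9-H5 has made 66% of its change in bond order, and O9-C3 has made 26% of its change in bond order. In the one picture at the saddle point, at the transition state, H9-H5 is further along than O9-C3, and C5-H5 is further along than O9-C3 at the transition state. As a mean, on average the four forming and breaking bonds stand at 60% of their change in bond order at the transition state. The calculation also gives a synchronicity of 0.81 at the transition state. The carbon chain shows a bond order of 1.34 for C1-C5 at the transition state and a bond order of 2.44 for C3-C1.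

Where does the charge sit? For the hydrogen on carbon the calculation gives 0.16 e on H5 in the reactant and -0.10 e on H5 at the transition state. For the hydroxyl hydrogen it gives 0.34 e on H9 in the reactant and 0.13 e on H9 at the transition state. For the ring carbon it gives -0.05 e on C5 in the reactant and 0.19 e on C5 at the transition state.

How high is the climb? The calculation gives a barrier above the reactant that comes to 79.2 kcal/mol. For the step as a whole it gives a reaction energy of 40.2 kcal/mol. For the way back it gives a reverse barrier of 39.0 kcal/mol above the products' complex.

What became of each item of the forecast? On the barrier: the blind forecast of 86.0 kcal/mol for the barrier was 6.8 kcal/mol too high. On the bond from the ring carbon to hydrogen: the blind forecast of 1.48 Å for C5-H5 at the transition state was 0.37 Å too short. On the hydroxyl bond: the forecast of 1.36 Å for O9-H9 was 0.16 Å too short. On the position of the transition state: the blind forecast that the transition state would be late does not hold: this is a central transition state.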